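`C/[CH:3]=[C:8](/N)[C:6](=O)[C@@H:2](C)O`

The ring to keep in view is the ring of the reacting atoms at the saddle point: four atoms, C2, C3, C8 and C6. The step as drawn: `C/[CH:3]=[C:8](/N)[C:6](=O)[C@@H:2](C)O>>C[C@@H:3]([C:8](N)=[C:6]=O)[C@@H:2](C)O`. A carbon-carbon bond forms, a carbon-carbon bond breaks, a carbon-carbon single bond becomes a double bond and a carbon-carbon double bond becomes a single bond: this step and the other members of its class, steps that start from one molecule, taken from two public data sets and computed anew, share this pattern of bonds. The class takes in which changing bonds share an atom and leaves out all else in a structure; in size the members go up to 10 non-hydrogen atoms.

The reactant is a single open-chain molecule, a ketone with an alkene carbon on one side of its carbonyl carbon and an alcohol carbon on the other. C6 is the carbonyl carbon, double-bonded to oxygen, with single bonds to C2 and C8. C2 carries a hydrogen, a methyl group and a hydroxyl group, and it is a stereocentre as drawn. C8 is the alkene carbon attached to C6, and it carries an amino group. C3, the other alkene carbon, carries a hydrogen and a methyl group.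

Note for later: C2 ends up attached to the other end of the alkene. C2-C3 forms and C2-C6 breaks. C6-C8 rises to a double bond, and C8-C3 drops to a single bond. The product is a ketene: C6 now bears the oxygen and C8, with a double bond to each. C8 bears the amino group and C3. C3 now bears a hydrogen, its methyl group, C8 and C2, and it is a new stereocentre as drawn.

One level throughout, B3LYP-D3(BJ)/def2-SVP, geometries and harmonic frequencies included; 298.15 K, an ideal gas at 1 atm; in this class one molecule passes through the saddle point; each barrier is taken from the minimum at the reactant end of the path. To reach a free energy of activation the electronic barrier is corrected for zero-point energy, for thermal enthalpy and, through minus the temperature times its change, for entropy. -2.3 kcal/mol: that is the correction of this step, whose barrier is 83.6 kcal/mol in electronic energy and 81.3 kcal/mol in free energy. Over 812 counted steps of the class: a median correction of -2.1 kcal/mol, -3.8 kcal/mol to -0.1 kcal/mol for four in five; this step's correction lies inside that range. On a further step of the class take 2.1 kcal/mol off the electronic barrier and keep a margin of 2.0 kcal/mol: that held in at least four of five counted steps. Checked on this step itself: 81.5 kcal/mol from the rule, 81.3 kcal/mol from the calculation, a distance of 0.2 kcal/mol, inside the margin.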